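Which of the two molecules hands charge to the other as this ring closes, and what does the closing cost?

The step as drawn: `C[C:6]#[N+:5][S-:1].CO[C@@H](C)[CH:7]=[O:8]>>CO[C@@H](C)[C@H:7]1[S:1][N:5]=[C:6](C)[O:8]1`. The step drawn here, read from left to right, is a 1,3-dipolar cycloaddition of a nitrile sulfide to a carbonyl group. Partner A is `C[C:6]#[N+:5][S-:1]`, which bears S1, N5 and C6, and partner B is `CO[C@@H](C)[CH:7]=[O:8]`, which bears C7 and O8.

Start with the drawing. Partner A is a short chain of three heavy atoms plus a methyl group: S1 at one end carries the formal minus, N5 in the middle carries the formal plus, and C6 holds the methyl group. N5 and C6 are joined by a triple bond. Partner B has its carbonyl group at C7 and O8, and the carbon next to C7 bears a methoxy group and a methyl group. Two bonds have to form, C6-O8 and S1-C7. In the drawn product the triple bond C6-N5 is a double bond, and O8-C7 drops to a single bond. The product carries a five-membered ring.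

So, the open questions. How long are the new bonds at the transition state? How far have they come there? Which way does charge run?

The optimised saddle point has C6-O8 at 1.99 Å and S1-C7 at 2.51 Å at the transition state. For scale, the product has a C6-O8 distance of 1.37 Å at the product end of the path and an S1-C7 distance of 1.87 Å. Now the electronic side: the charges are IAO charges and the bond orders are of Wiberg's kind, in the IAO basis, at B3LYP-D3(BJ)/def2-SVP. The new bonds stand at C6-O8 with a bond order of 0.28 at the transition state and S1-C7 with a bond order of 0.39. The bonds already present stand at C6-N5 with a bond order of 2.26 and O8-C7 with a bond order of 1.53. In terms of progress, the two forming bonds have made 34% of their change in bond order on average. This is an early transition state, and the path runs in one stage.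

Next, the direction of charge. Partner A has given up 0.17 e of charge at the transition state, and partner B has taken up 0.17 e of charge at the transition state. The sulfur end shows a charge of -0.16 e on S1 at the reactant end of the path and a charge of -0.01 e on S1 at the transition state. On the orbital side, the gap from the HOMO of partner B to the LUMO of partner A at B3LYP-D3(BJ)/def2-SVP, 6.7 eV, is larger than the gap from the HOMO of partner A to the LUMO of partner B at B3LYP-D3(BJ)/def2-SVP, 4.7 eV.

Then the cost, starting with a convention for my later self: energies are given in electronic energy at ωB97M-V/def2-TZVP//B3LYP-D3(BJ)/def2-SVP in the gas phase, unless something else is named, and a barrier is counted from the complex of the two partners. What does it take to bend each partner into shape? The electronic distortion energy of partner B at B3LYP-D3(BJ)/def2-SVP in the gas phase, 8.3 kcal/mol, is smaller than that of partner A, 18.5 kcal/mol. Set against that bending, the calculation gives an electronic interaction energy of -26.8 kcal/mol between the two distorted partners at the transition state at B3LYP-D3(BJ)/def2-SVP in the gas phase.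

How high is the climb? The step has a barrier in electronic energy above the complex of the two partners at ωB97M-V/def2-TZVP//B3LYP-D3(BJ)/def2-SVP in the gas phase that comes to 9.3 kcal/mol.

And where does it end? The closed ring sits at a -34.9 kcal/mol reaction energy in electronic energy between the minima at the two ends of the path at ωB97M-V/def2-TZVP//B3LYP-D3(BJ)/def2-SVP in the gas phase.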